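`C[N-:1][N+:8]#[C:2]C(F)(F)F.C[C:4]#[CH:9]`

Two bonds have to be made: C2-C4 forms and N1-C9 forms. No bond is drawn as broken outright. The partners are `C[N-:1][N+:8]#[C:2]C(F)(F)F`, in which C2 bears the trifluoromethyl group and N1 a methyl group, and `C[C:4]#[CH:9]`, in which C4 bears a methyl group and C9 a hydrogen. In the drawn structures C2 is joined to N8 and N8 to N1, and C4 is joined to C9, so making the two new bonds closes a ring. The product is `C[n:1]1[n:8][c:2](C(F)(F)F)[c:4](C)[cH:9]1`, with the methyl group of C4 next to the carbon that holds the trifluoromethyl group. At the saddle point the reacting atoms form a ring of five atoms.

What has to be fixed before any height is quoted? A convention, and the calculation has one: what follows is electronic energy at B3LYP-D3(BJ)/def2-SVP in the gas phase wherever nothing else is named, with each barrier counted from the separated molecules. The saddle point and the minima on both sides were optimised at that level; every other level named below is a single point on those geometries.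

A sceptic then asks how far the number depends on the level that is named with it. Which way does each change of level take the barrier, and by how much?

Begin with the part of the geometry's own level that can be taken apart: at B3LYP-D3(BJ)/def2-SVP, in electronic energy, the D3(BJ) dispersion term lowers the barrier, counted from the separated molecules, by 5.8 kcal/mol.

What happens with the other basis set and the same parent functional? Here in electronic energy in the gas phase, the change from B3LYP-D3(BJ)/def2-SVP to B3LYP/6-31G(d)//B3LYP-D3(BJ)/def2-SVP raises the barrier, counted from the separated molecules, by 4.5 kcal/mol (this shift includes the effect of dropping the dispersion correction).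

What of a second functional that keeps the dispersion term and the basis set? For that one, in electronic energy in the gas phase, the change from B3LYP-D3(BJ)/def2-SVP to PBE0-D3(BJ)/def2-SVP//B3LYP-D3(BJ)/def2-SVP moves the barrier, counted from the separated molecules, by 0.0 kcal/mol, which counts as about the same.

And a third functional, taken with two basis sets in turn? With the first of these, in electronic energy in the gas phase, the change from B3LYP-D3(BJ)/def2-SVP to ωB97X-D/def2-SVP//B3LYP-D3(BJ)/def2-SVP raises the barrier, counted from the separated molecules, by 3.0 kcal/mol. With the second, in electronic energy in the gas phase, the change from B3LYP-D3(BJ)/def2-SVP to ωB97X-D/def2-TZVP//B3LYP-D3(BJ)/def2-SVP raises the barrier, counted from the separated molecules, by 6.3 kcal/mol.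

Shifts alone tell nothing about the height itself. How high, then, is the barrier under each name? The full set is this sentence: on the geometries optimised at B3LYP-D3(BJ)/def2-SVP, the saddle point's and those of the minima on both sides, the barrier in electronic energy above the separated molecules in the gas phase comes to 5.0 kcal/mol at B3LYP-D3(BJ)/def2-SVP, 9.5 kcal/mol at B3LYP/6-31G(d), 10.8 kcal/mol at B3LYP/def2-SVP, 5.0 kcal/mol at PBE0-D3(BJ)/def2-SVP, 8.0 kcal/mol at ωB97X-D/def2-SVP and 11.3 kcal/mol at ωB97X-D/def2-TZVP.

One question is left. What does the closed ring return, once C2-C4 and N1-C9 are in place? The geometry's own level yields a reaction energy of -115.2 kcal/mol in electronic energy between the separate, relaxed molecules of the two sides at B3LYP-D3(BJ)/def2-SVP in the gas phase. With the dispersion term left out, the computed value is a reaction energy of -109.1 kcal/mol in electronic energy between the separate, relaxed molecules of the two sides at B3LYP/def2-SVP//B3LYP-D3(BJ)/def2-SVP in the gas phase, and beside it stands a reaction energy of -109.3 kcal/mol in electronic energy between the separate, relaxed molecules of the two sides at B3LYP/6-31G(d)//B3LYP-D3(BJ)/def2-SVP in the gas phase. The second functional has a reaction energy of -126.2 kcal/mol in electronic energy between the separate, relaxed molecules of the two sides at PBE0-D3(BJ)/def2-SVP//B3LYP-D3(BJ)/def2-SVP in the gas phase. The third functional comes with a reaction energy of -124.6 kcal/mol in electronic energy between the separate, relaxed molecules of the two sides at ωB97X-D/def2-SVP//B3LYP-D3(BJ)/def2-SVP in the gas phase. Its other basis set ends the series with a reaction energy of -115.1 kcal/mol in electronic energy between the separate, relaxed molecules of the two sides at ωB97X-D/def2-TZVP//B3LYP-D3(BJ)/def2-SVP in the gas phase.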